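`CC(=O)O[C:9](=[CH2:7])[CH2:2][O:3][C:8](C)=[S:6]`

A: An acetoxy group sits on C9. C9 is joined by a double bond to the methylene C7 and by a single bond to the methylene C2, and C2 carries O3. O3 is bonded to C8, which bears a methyl group and a double bond to S6. The step as drawn is `CC(=O)O[C:9](=[CH2:7])[CH2:2][O:3][C:8](C)=[S:6]>>CC(=O)O[C:9]([CH2:7][S:6][C:8](C)=[O:3])=[CH2:2]`.

B: Which bonds have to change?

A: S6-C7 forms and O3-C2 breaks. C8-O3 rises to a double bond, and S6-C8 drops to a single bond. C2-C9 rises to a double bond, and C9-C7 drops to a single bond. The bonds of the acetoxy group stay as drawn.

A: As drawn, from left to right, this step is a [3,3] rearrangement of an O-allylic thiono compound to the S-allylic thiolo compound, drawn as one step.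

B: What shape does the ring of six reacting atoms take at the saddle point?

A: In the calculation it is a chair. The optimised structure has 2.56 Å for S6-C7 and 1.89 Å for O3-C2 at the transition state. Against these stand an O3-C2 distance of 1.43 Å at the reactant end of the path and an S6-C7 distance of 1.84 Å at the product end of the path.

B: To be clear on terms, by bond order is meant the Wiberg bond order in the IAO basis, by charge the IAO charge, at B3LYP-D3(BJ)/def2-SVP. How far has each of the two bonds come, and which has come further?

A: The saddle point carries a bond order of 0.30 for S6-C7 at the transition state and a bond order of 0.44 for O3-C2. S6-C7 has covered 31% of the way to its product bond order, and O3-C2 has covered 52% of the way to its product bond order. At the transition state, S6-C7 is less advanced than O3-C2.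

B: And the other bonds in the ring?

A: The same structure has a bond order of 1.43 for C8-O3 at the transition state and a bond order of 1.42 for S6-C8, then a bond order of 1.31 for C2-C9 and a bond order of 1.52 for C9-C7.

B: Does O3 pick up electrons as its bond to C2 stretches?

A: O3 carries a charge of -0.29 e on O3 at the reactant end of the path, and then a charge of -0.39 e on O3 at the transition state.

B: Where does the saddle point lie between the two ends, and is there any stop on the way?

A: The saddle point is central, and on average the two forming and breaking bonds stand at 42% of their change in bond order at the transition state. The path has a single stage.

B: How high is the climb?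

A: Unless something else is named, barriers are counted from the minimum at the reactant end of the path and given in electronic energy, in the gas phase, at ωB97M-V/def2-TZVP//B3LYP-D3(BJ)/def2-SVP. The calculation gives a 35.8 kcal/mol barrier at ωB97M-V/def2-TZVP//B3LYP-D3(BJ)/def2-SVP in the gas phase, in electronic energy, above the minimum at the reactant end of the path.

B: And where does the step end?

A: The step closes with a -13.1 kcal/mol reaction energy at ωB97M-V/def2-TZVP//B3LYP-D3(BJ)/def2-SVP in the gas phase, in electronic energy, between the minima at the two ends of the path.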